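Look at the molecule with me, `C[C:6]([C:7](=O)[CH:4](C)[CH3:8])=[CH2:1]`. A carbonyl carbon, C7, sits in the middle. On one side it carries C6, which bears a methyl group and a double bond to the methylene end C1. On the other side it carries C4, a carbon with two methyl groups; one of them is C8, and H8 is one of its hydrogens.

What has to happen to reach `[CH2:8]=[CH:4]C` and `C[C:6]([CH3:1])=[C:7]=O`? Read the bonds one by one. C8-H8 breaks. C1-H8 forms. C4-C7 breaks, and that cut separates the two fragments. C4-C8 rises to a double bond, which gives the alkene. C7-C6 rises to a double bond, which gives the ketene, and C6-C1 drops to a single bond, so C1 ends as a methyl group. Written out whole, the step is `C[C:6]([C:7](=O)[CH:4](C)[CH3:8])=[CH2:1]>>C[CH:4]=[CH2:8].C[C:6](=[C:7]=O)[CH3:1]`.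

Which atoms take part at the saddle point? Count them: C1, H8, C8, C4, C7, C6. At the transition state these reacting atoms form a ring of six atoms.

The saddle point and the minima on both sides of it were optimised at B3LYP-D3(BJ)/def2-SVP; every other level here is a single point on those geometries. Now the open questions. How high is the barrier of this step? And how does the number differ when you take another level?

You need a convention before any energy: what follows is electronic energy at B3LYP-D3(BJ)/def2-SVP in the gas phase wherever nothing else is named, with each barrier counted from the minimum at the reactant end of the path.

Start with the shifts, and begin by leaving the basis set alone. For this step, set against B3LYP-D3(BJ)/def2-SVP, B3LYP/def2-SVP//B3LYP-D3(BJ)/def2-SVP moves the barrier, counted from the minimum at the reactant end of the path, by 0.9 kcal/mol, which counts as about the same, both in electronic energy in the gas phase.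

Next you change both parts of the level's name. Here, set against B3LYP-D3(BJ)/def2-SVP, M06-2X/def2-TZVP//B3LYP-D3(BJ)/def2-SVP raises the barrier, counted from the minimum at the reactant end of the path, by 5.4 kcal/mol, both in electronic energy in the gas phase.

And the remaining level? In that case, set against B3LYP-D3(BJ)/def2-SVP, ωB97M-V/def2-TZVP//B3LYP-D3(BJ)/def2-SVP raises the barrier, counted from the minimum at the reactant end of the path, by 6.8 kcal/mol, both in electronic energy in the gas phase.

Now you can take the barriers themselves, in the same order of levels: on the geometries optimised at B3LYP-D3(BJ)/def2-SVP, the saddle point's and those of the minima on both sides, the barrier in electronic energy above the minimum at the reactant end of the path in the gas phase comes to 60.1 kcal/mol at B3LYP-D3(BJ)/def2-SVP, 61.0 kcal/mol at B3LYP/def2-SVP, 65.5 kcal/mol at M06-2X/def2-TZVP and 66.9 kcal/mol at ωB97M-V/def2-TZVP.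

What about the energy between the two ends of the path? At the geometry's own level the calculation finds a 25.6 kcal/mol reaction energy in electronic energy between the minima at the two ends of the path at B3LYP-D3(BJ)/def2-SVP in the gas phase. The first of the single points has a 23.5 kcal/mol reaction energy in electronic energy between the minima at the two ends of the path at B3LYP/def2-SVP//B3LYP-D3(BJ)/def2-SVP in the gas phase. Then you meet a 24.7 kcal/mol reaction energy in electronic energy between the minima at the two ends of the path at M06-2X/def2-TZVP//B3LYP-D3(BJ)/def2-SVP in the gas phase. The list closes with a 25.5 kcal/mol reaction energy in electronic energy between the minima at the two ends of the path at ωB97M-V/def2-TZVP//B3LYP-D3(BJ)/def2-SVP in the gas phase.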